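In `N[C@H:5]([CH:8]=O)[CH:9](O)[OH:2]` the carbon C5 carries an amino group, a formyl group whose carbon is C8, and the carbon C9. C9 in turn holds two hydroxyl groups, one of them with the oxygen O2. The products are `N/[CH:5]=[CH:9]\O` and `O=[CH:8][OH:2]`, so the formyl carbon leaves C5 and takes a hydroxyl oxygen with it. Read from the drawn structures, C8-O2 forms, C5-C8 breaks and C9-O2 breaks, while C9-C5 rises to a double bond. The hydrogen on O2 stays where it is, and the second hydroxyl group remains on C9 in the aminoenol product. The four atoms C5, C8, O2 and C9 are the reacting atoms, and at the saddle point they form a ring of four atoms. The saddle point and the minima on both sides of it were optimised at B3LYP-D3(BJ)/def2-SVP in the gas phase; every other level enters as a single point on those geometries.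

How high does the barrier of this fragmentation stand, and how much does the number move when the level changes? To fix the convention, energies are given in electronic energy at B3LYP-D3(BJ)/def2-SVP in the gas phase, unless something else is named, and a barrier is counted from the minimum at the reactant end of the path. For the climb from the reactant minimum to the four-membered saddle point, the calculation gives a 44.4 kcal/mol barrier in electronic energy above the minimum at the reactant end of the path at B3LYP-D3(BJ)/def2-SVP in the gas phase. The same functional with its dispersion term left out yields a 44.8 kcal/mol barrier in electronic energy above the minimum at the reactant end of the path at B3LYP/def2-SVP//B3LYP-D3(BJ)/def2-SVP in the gas phase. With the other functional and its triple-zeta basis set the calculation gives a 51.7 kcal/mol barrier in electronic energy above the minimum at the reactant end of the path at M06-2X/def2-TZVP//B3LYP-D3(BJ)/def2-SVP in the gas phase.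

What lies at the product end of the path, where the aminoenol and formic acid stand side by side? At the geometry's own level the calculation gives a reaction energy of -5.3 kcal/mol in electronic energy between the minima at the two ends of the path at B3LYP-D3(BJ)/def2-SVP in the gas phase. The single points yield a reaction energy of -6.6 kcal/mol in electronic energy between the minima at the two ends of the path at B3LYP/def2-SVP//B3LYP-D3(BJ)/def2-SVP in the gas phase. Next comes a reaction energy of -0.1 kcal/mol in electronic energy between the minima at the two ends of the path at M06-2X/def2-TZVP//B3LYP-D3(BJ)/def2-SVP in the gas phase.

The shifts of the barrier against the geometry's own level are taken in the same order of levels. According to the calculation, going from B3LYP-D3(BJ)/def2-SVP to B3LYP/def2-SVP//B3LYP-D3(BJ)/def2-SVP, in electronic energy in the gas phase, moves the barrier, counted from the minimum at the reactant end of the path, by 0.3 kcal/mol, which counts as about the same. For the other functional, going from B3LYP-D3(BJ)/def2-SVP to M06-2X/def2-TZVP//B3LYP-D3(BJ)/def2-SVP, in electronic energy in the gas phase, raises the barrier, counted from the minimum at the reactant end of the path, by 7.3 kcal/mol.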